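Which bonds change when phenylsulfonyl diazomethane meets propyne, and how high is the barrier of that step? The reaction as drawn is `O=S(=O)(c1ccccc1)[CH:5]=[N+:1]=[N-:8].C[C:4]#[CH:7]>>C[C:4]1=[CH:7][C@@H:5](S(=O)(=O)c2ccccc2)[N:1]=[N:8]1`, and on its diazo side the carbon C5 carries a hydrogen and a phenylsulfonyl group, whose sulfur is bonded directly to C5 and also holds two oxygens and the benzene ring. The step drawn here, read from left to right, is a 1,3-dipolar cycloaddition of a diazo compound to an alkyne.

In the diazo compound, C5 is double-bonded to N1, which bears the formal positive charge. N1 is in turn bonded to N8, the end of the chain, which bears the formal negative charge. In the alkyne, a triple bond joins C4 and C7; C4 carries the methyl group and C7 carries a hydrogen. The labels pair the ends of the two molecules: C5, the carbon end of the diazo group, meets C7, the alkyne carbon with the hydrogen, while N8, the nitrogen end, meets C4, the alkyne carbon with the methyl group. Two bonds form, C5-C7 and N8-C4. C5-N1 drops to a single bond, and C7-C4 drops to a double bond. The product `C[C:4]1=[CH:7][C@@H:5](S(=O)(=O)c2ccccc2)[N:1]=[N:8]1` holds a new five-membered ring of C4, C7, C5, N1 and N8, and N1 and N8 bear no formal charge. C5 is now a stereocentre, bearing the hydrogen and the phenylsulfonyl group with C7 and N1 as its ring neighbours.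

Electronic energies in the gas phase, barriers from the separated molecules; both levels on geometries from B3LYP-D3(BJ)/def2-SVP. Between M06-2X/def2-TZVP and ωB97M-V/def2-TZVP this step's barrier moves by -1.8 kcal/mol: from 20.2 kcal/mol to 18.4 kcal/mol. Its class, 226 steps computed alike, has a median of -1.9 kcal/mol for that change, with eight of ten from -2.4 kcal/mol to -1.4 kcal/mol: this step lies inside that span. For a next step of this class computed alike: add the class's median to the barrier at M06-2X/def2-TZVP and allow for 0.5 kcal/mol: so near the sum came to the barrier at ωB97M-V/def2-TZVP in eight of ten or more of these steps. For this step the sum is 18.3 kcal/mol and the barrier at ωB97M-V/def2-TZVP 18.4 kcal/mol: 0.1 kcal/mol apart, within the allowance.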